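Which groups sit on or next to the reacting atoms in `CC(=O)/[CH:6]=[N+:2](\C)[CH2-:4].CN(C)[CH:8]=[CH2:7]>>CC(=O)[C@H:6]1[N:2](C)[CH2:4][C@H:8](N(C)C)[CH2:7]1`?

The step drawn here, read from left to right, is a 1,3-dipolar cycloaddition of an azomethine ylide to an alkene.

In the ylide `CC(=O)/[CH:6]=[N+:2](\C)[CH2-:4]`, C6 carries an acetyl group and one hydrogen and is drawn with a double bond to N2. N2 bears the positive charge and a methyl group. C4 is a methylene end bonded to N2, and it bears the negative charge. In the alkene `CN(C)[CH:8]=[CH2:7]`, C8 carries a dimethylamino group and one hydrogen, and C7 is a methylene end.

Which bonds change between these atoms? C6-C7 forms, joining the acetyl-bearing carbon to the methylene end of the alkene. C4-C8 forms, joining the methylene end of the ylide to the amino-bearing carbon. C7-C8 drops to a single bond, and so does N2-C6.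

What comes out? The product is `CC(=O)[C@H:6]1[N:2](C)[CH2:4][C@H:8](N(C)C)[CH2:7]1`. Its ring has five members, one nitrogen and four carbons, and the molecule carries no formal charges.

Every barrier here is an electronic energy at B3LYP-D3(BJ)/def2-SVP; the zero of every barrier is the separated molecules; a solvent model enters by single points alone, on the geometries optimised in the gas phase.

This step's barrier stands at 7.3 kcal/mol in the gas phase and at 9.0 kcal/mol in a conductor-like polarizable continuum model of toluene; that makes a shift of +1.7 kcal/mol.

With 168 steps of this class counted, this change of medium moves the barrier by +1.3 kcal/mol in the median; +0.9 kcal/mol to +1.9 kcal/mol covers eight of ten steps; this step is one of the counted; it lies within that span.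

Where a further step of this class comes in, the barrier in the conductor-like model of toluene is estimated as the one in the gas phase plus 1.3 kcal/mol, plus or minus 0.6 kcal/mol, the farthest that the span runs from its median; that margin is on the change of medium alone.

This step's barrier by the rule is 7.3 kcal/mol plus 1.3 kcal/mol, which is 8.6 kcal/mol; computed in the conductor-like model of toluene, the barrier is 9.0 kcal/mol, a distance of 0.4 kcal/mol, inside the margin; the barrier in the gas phase, left as it is, lies 1.7 kcal/mol from the value computed in the conductor-like model of toluene.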